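In `c1ccc([C:9](=[CH2:8])/[CH:3]=[CH:11]\[CH:10]=[CH:5]/[CH3:6])nc1>>c1ccc(/[C:9]([CH3:8])=[CH:3]/[CH:11]=[CH:10]\[CH:5]=[CH2:6])nc1`, H6-C8 forms.

H6-C6 breaks.

As drawn, from left to right, this step is a [1,7]-sigmatropic hydrogen shift.

What is the reactant? It is an open chain of seven carbons, in the order C8, C9, C3, C11, C10, C5, C6, and it holds three conjugated double bonds: C9-C8, C3-C11 and C10-C5. The carbons C6 and C8 are the two ends of this chain, with five carbons between them. The molecule is neutral and carries no formal charge.

What sits at the reacting atoms? C6 is a methyl carbon bonded to C5, and H6 is one of its three hydrogens. C8 is a methylene end with two hydrogens, bonded to C9. C9 bears no hydrogen: it carries a pyridine ring, joined through the ring carbon next to the nitrogen. C3, C11, C10 and C5 bear one hydrogen each. No bond of the pyridine ring stands among those that change.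

What happens to the bonds along the chain? C9-C8 drops to a single bond and C3-C9 rises to a double bond. C11-C3 drops to a single bond and C10-C11 rises to a double bond. C5-C10 drops to a single bond and C6-C5 rises to a double bond.

What is new in the product? C8 is now a methyl carbon, with the former H6 as its third hydrogen, and C9 bears this methyl group beside the pyridine ring. C6 is now a methylene end with two hydrogens.

B3LYP-D3(BJ)/def2-SVP for energies, geometries and harmonic frequencies alike, an ideal gas at 298.15 K and 1 atm; in this class one molecule passes through the saddle point, and barriers count from the reactant at its lowest located minimum.

From electronic to Gibbs free energy a barrier adds three changes: zero-point energy, thermal enthalpy, and entropy times minus the temperature.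

In electronic energy 17.2 kcal/mol, in free energy 16.9 kcal/mol: this reaction's correction comes to -0.3 kcal/mol.

In the 333 reactions counted for this class the median correction is -0.6 kcal/mol, four in five from -1.4 kcal/mol to 0.0 kcal/mol; here it lies inside that range.

Taking 0.6 kcal/mol off the electronic barrier of each of these reactions gave the one in free energy to within 0.8 kcal/mol in at least four cases in five: the margin to keep.

For this reaction the median correction gives 16.6 kcal/mol, the computed barrier 16.9 kcal/mol: a gap of 0.3 kcal/mol, inside the margin. With the geometries unchanged, a better level, ωB97M-V/def2-TZVP, gives this step an electronic barrier of 24.7 kcal/mol.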